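`[O-]/C=[CH:2]/[O+:4]=[CH2:1].C[CH3:3]`

Let us start with the ring of five atoms in which the bonds change at the saddle point: C1, O4, C2, H3 and C3. We draw the two molecules side by side. One is `[O-]/C=[CH:2]/[O+:4]=[CH2:1]`, where a methylene end, C1, is doubly bonded to the positively charged O4, and O4 is attached to C2, which in turn is part of the enolate end with the negative oxygen. The other partner is plain ethane, `C[CH3:3]`, and it offers a carbon, C3, with its hydrogen H3.

Now we read across to the product, `C[CH2:3][CH2:1][O:4][CH2:2]C=O`. C1-C3 forms, which ties the ethyl group to the methylene carbon. C3-H3 breaks, and C2-H3 forms, so the hydrogen goes across to the carbon next to the aldehyde group. C1-O4 drops to a single bond, as does the enolate's C=C bond at C2, the enolate's C-O bond rises to the aldehyde's double bond, and the formal charges are gone in the ether that we end with. All of this happens in the same step, written as `[O-]/C=[CH:2]/[O+:4]=[CH2:1].C[CH3:3]>>C[CH2:3][CH2:1][O:4][CH2:2]C=O`.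

The geometries, the saddle point and the minima on both sides, come from B3LYP-D3(BJ)/def2-SVP, and every other level is a single point on them. So here are our questions. How high is the climb at the geometry's own level? What does each of the other levels make of it? And which way, and by how much, does each one move the number?

For bookkeeping, energies are given in electronic energy at B3LYP-D3(BJ)/def2-SVP in the gas phase, unless something else is named, and a barrier is counted from the separated molecules. The calculation gives a barrier in electronic energy above the separated molecules at B3LYP-D3(BJ)/def2-SVP in the gas phase that comes to 25.8 kcal/mol. Below it on the board we write a barrier in electronic energy above the separated molecules at B3LYP/def2-SVP//B3LYP-D3(BJ)/def2-SVP in the gas phase that comes to 31.1 kcal/mol. Next on the board comes a barrier in electronic energy above the separated molecules at M06-2X/def2-TZVP//B3LYP-D3(BJ)/def2-SVP in the gas phase that comes to 25.0 kcal/mol. Under that the calculation gives a barrier in electronic energy above the separated molecules at ωB97M-V/def2-TZVP//B3LYP-D3(BJ)/def2-SVP in the gas phase that comes to 23.1 kcal/mol.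

Now the shifts, in the same order. The calculation tells us that, in electronic energy in the gas phase, the change from B3LYP-D3(BJ)/def2-SVP to B3LYP/def2-SVP//B3LYP-D3(BJ)/def2-SVP raises the barrier, counted from the separated molecules, by 5.2 kcal/mol. Next we write that, in electronic energy in the gas phase, the change from B3LYP-D3(BJ)/def2-SVP to M06-2X/def2-TZVP//B3LYP-D3(BJ)/def2-SVP moves the barrier, counted from the separated molecules, by 0.9 kcal/mol, which counts as about the same. And to close the column, in electronic energy in the gas phase, the change from B3LYP-D3(BJ)/def2-SVP to ωB97M-V/def2-TZVP//B3LYP-D3(BJ)/def2-SVP lowers the barrier, counted from the separated molecules, by 2.7 kcal/mol.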